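In `C/[N:4]=[C:5](/[N:2]=[N+:7]=[N-:3])c1ccc(C(C)C)cc1`, the groups around the reacting atoms can be read directly from the drawing. C5 carries the benzene ring, the azide chain through N2, and a double bond to N4. N4 carries a methyl group. The azide chain runs from N2 through N7 to N3, with a formal positive charge on N7 and a formal negative charge on N3. The isopropyl group stands on the benzene ring, para to C5, and so is attached to none of the reacting atoms. The drawing of a molecule shows its connectivity and its formal charges, and this account of the case stays with those.

The whole change is `CC(C)c1ccc(/[C:5](=[N:4]\C)[N:2]=[N+:7]=[N-:3])cc1>>CC(C)c1ccc(-[c:5]2[n:4](C)[n:3][n:7][n:2]2)cc1`. The reactant is a single molecule, and the product is an isomer of it: no atom leaves, and no hydrogen atom moves. The terminal nitrogen of the azide chain, N3, reaches back to N4, and the new bond N4-N3 forms. In the same step C5-N2 gains double-bond character, and N4-C5 and N2-N7 each drop to a single bond. As drawn, no bond breaks. N3 and N7 remain bonded to each other, now as neighbours in a ring.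

The product is `CC(C)c1ccc(-[c:5]2[n:2][n:7][n:3][n:4]2C)cc1`, a tetrazole. Its new ring has five members, one carbon atom and four nitrogen atoms, and the drawing carries no formal charges. Going round the ring, the atoms stand in the sequence C5, N4, N3, N7, N2, and back to C5. The methyl group stays on N4, which is now a ring atom between C5 and N3. The benzene ring stays on C5, which is now the ring atom between N4 and N2. The isopropyl group keeps its para position on the benzene ring, opposite the new ring.

32 reactions that we have computed ourselves make up a card of this reaction's class: each, as drawn, an azide-tetrazole ring closure, each with a path that joins its two ends; all of them start from an N-methylbenzimidoyl azide with a group in the para position. Energies are electronic energies at ωB97M-V/def2-TZVP//B3LYP-D3(BJ)/def2-SVP in the gas phase; a barrier counts from the minimum at the reactant end of the path. On the card the middle eight tenths of the barriers run from 13.7 kcal/mol to 13.9 kcal/mol, around a median of 13.8 kcal/mol. With each member left out in turn, the median of the others misses its barrier by 0.1 kcal/mol on the mean and comes within two kcal/mol for 100% of them. For this reaction the estimate, the median of the other members, is 13.8 kcal/mol. Calculated, the barrier is 13.8 kcal/mol. This barrier lies at the lower edge of the span in which eight of ten of the card's barriers lie. The estimate came out exactly right, to the tenth; the card's mean error is 0.1 kcal/mol. At the saddle point, N4-N3 measures 2.19 Å to 2.20 Å in eight of ten of the card's reactions, 2.20 Å by the card's estimate and 2.20 Å in the calculation. Judged by how far the bond changes have come, the transition state is early.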